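Bonds form and break between a sulfonyl cycloheptanone and an iridium hydride complex: `Cc1cccc(S(=O)(=O)[C@H]2CCCCC[C:4]2=[O:2])c1C.[IrH+:3]<-1<-2<-3<-4<-5(<-[cH]6[cH]1[cH]4[cH-]2[cH]63)[O:5]CC[NH:1]5C>>Cc1cccc(S(=O)(=O)[C@H]2CCCCC[C@H:4]2[OH:2])c1C.[Ir+:3]<-1<-2<-3<-45([O:5]CC[N:1]5C)<-[cH]5[cH]4[cH]3[cH]2[cH-]15`. As the drawing has it, C4-H3 and O2-H1 form while Ir3-H3 and N1-H1 break. The change drawn is a transfer of two hydrogens, one from iridium and one from nitrogen, to a carbonyl group. At the start Ir3 holds cyclopentadienyl and an amino alkoxide. H3 sits on Ir3, H1 sits on N1, and C4 belongs to a seven-membered ring, beside the carbon that carries the dimethylphenyl sulfonyl group. Both energies and geometries rest on a neural network potential, OrbMol v2. The whole is neutral, as the charges drawn on the metal and on its ring cancel, and the two molecules make up one complex at the start and at the end.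

The forecaster saw the structures, the type of step, the method and a remark on the start, but no number. The forecaster took the metal, a heavy centre with an electron-rich ring and an anionic amino alkoxide, to make H3 quite hydridic, and took coordination to acidify H1 on N1. With O2 held to H1 by a hydrogen bond in the starting minimum, it pictured a concerted delivery from outside the coordination sphere of the metal. The neighbouring sulfonyl group, it reasoned, withdrew electrons, which made C4 more electrophilic and stabilised charge building on O2, and the seven-membered ring gained a little on going from trigonal to tetrahedral (a mistake, as that change tends to add strain in a ring of this size), although the bulky arylsulfonyl group added some crowding on the approach. Much of the cost, in its view, lay in stretching a strong metal-hydride bond, and it therefore looked for a low barrier from the hydrogen-bonded complex. It pictured an early, hydride-led saddle point, with H3 moved only a short way from the metal, the forming bond from C4 to H3 still long, and the proton from N1 lagging behind. It then weighed the new carbon-hydrogen and oxygen-hydrogen bonds against the lost metal-hydride and nitrogen-hydrogen bonds, set the unsaturated metal of the product against help from amido and alkoxide donation and from the hydrogen bond of the alcohol back to the complex, and settled on a step near thermoneutral and slightly downhill.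

OrbMol v2 aims to copy ωB97M-V/def2-TZVPD, and a small network trained at that level on similar steps corrected the electronic energies. Electronic energies include no zero-point energy, and a hydrogen moves in this step. Barriers count from the first minimum, as gas-phase electronic energy. The computation gives an 18.7 kcal/mol barrier. Just one starting conformer and arrangement of the partners was followed. The end lies 4.1 kcal/mol above the start. For the barrier the forecast was 9.0 kcal/mol, 9.7 kcal/mol too low, and the guess of -3.0 kcal/mol for end minus start came out 7.1 kcal/mol too low.

Ir3-H3 goes from 1.59 Å at the outset to 1.98 Å at the top, and the forecast of 1.71 Å for Ir3-H3 in the transition state proved 0.27 Å too short. C4-H3 is 1.19 Å at the top and 1.09 Å at the finish, and the guess for C4-H3 at the transition state, 1.62 Å, was 0.43 Å too long. N1-H1 is 1.02 Å at the outset and 1.12 Å at the top, and at the finish O2-H1 stands at 0.97 Å. The hydride still bridges metal and carbon at the saddle point, nearer to carbon, while the proton is on the move, and the angle N1-H1-O2 is 169° at the top. No length is given for O2-H1 in the transition structure, where the method is less sure. O2-C4 is 1.21 Å at the outset, 1.33 Å at the top and 1.42 Å at the finish. Around the metal, at the outset Ir3-N1 is 2.14 Å, at the top 2.09 Å, at the finish 1.94 Å, and at the outset Ir3-O5 is 2.04 Å, at the top 1.98 Å, at the finish 1.96 Å. Just this one step of the cycle was computed.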